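`C[N+:3]([C-:4](c1cccc(Cl)c1)[CH:1]=[CH2:7])=[CH2:8]>>C[N:3]1[C:4](c2cccc(Cl)c2)=[CH:1][CH2:7][CH2:8]1`

`C[N+:3]([C-:4](c1ccccc1F)[CH:1]=[CH2:7])=[CH2:8]>>C[N:3]1[C:4](c2ccccc2F)=[CH:1][CH2:7][CH2:8]1`

Taken from left to right as drawn, each of the two reactions is a 1,5-electrocyclisation of a C-vinyl azomethine ylide.

The two structures differ in one group: the aryl group on C4, a 3-chlorophenyl group in the 3-chlorophenyl member and a 2-fluorophenyl group in the 2-fluorophenyl member. On the left-hand side of each reaction stands an open-chain azomethine ylide. N3 carries a formal positive charge and a double bond to the methylene end C8, while C4 carries a formal negative charge and a single bond to C1, and C1 is doubly bonded to the methylene end C7. On the right-hand side stands a neutral five-membered ring. Its ring atoms are N3, C4, C1, C7 and C8. The right-hand side has one bond that the left-hand side lacks: C8-C7, a new bond that closes the ring. N3-C8 drops to a single bond, C1-C7 drops to a single bond, and C4-C1 rises to a double bond. Every atom pair bonded on the left-hand side remains bonded on the right-hand side. On both sides the aryl group stands directly on C4, an atom whose bond to C1 changes. In the 2-fluorophenyl member the fluorine sits on the ring carbon next to the one bound to C4. In the 3-chlorophenyl member one ring carbon lies between that attachment carbon and the carbon bearing chlorine.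

Right-hand side less left-hand side, taken between the reactant and the product, each at its lowest located minimum: that is either member's reaction energy; the four reaction energies are electronic energies, computed at B3LYP-D3(BJ)/def2-SVP; reaction energies are ranked with their signs, the more negative being the lower, and not ranked at 1.0 kcal/mol or less apart; the structures of reactants and products were optimised once, in the gas phase, and both media use them. For the reaction energy in the gas phase the calculation returns -38.2 kcal/mol for the 3-chlorophenyl member and -36.6 kcal/mol for the 2-fluorophenyl member; the difference comes to 1.6 kcal/mol, and the lower value belongs to the 3-chlorophenyl member. The 3-chlorophenyl member has a reaction energy of -37.4 kcal/mol in a conductor-like polarizable continuum model of toluene, the 2-fluorophenyl member one of -36.1 kcal/mol; the two differ by 1.3 kcal/mol, with the 3-chlorophenyl member the lower. The difference, the 2-fluorophenyl member's reaction energy less the 3-chlorophenyl member's, is itself a reaction energy: that of a formal exchange, the 2-fluorophenyl member's reaction run forwards and the 3-chlorophenyl member's run backwards. The 3-chlorophenyl member's reaction energy shifts by +0.8 kcal/mol between the gas phase and the conductor-like model of toluene; the 2-fluorophenyl member's shifts by +0.5 kcal/mol; with its sign, the difference is +1.6 kcal/mol before and +1.3 kcal/mol after the change, 0.3 kcal/mol apart. Within the class (154 counted pairs from 112 reactions), signs aside, the median is 0.8 kcal/mol for a reaction energy's shift and 0.4 kcal/mol for a difference's change, and 0.7 kcal/mol bounds the change in eight pairs out of ten; of 132 pairs with a lower member in the gas phase, that member is still the lower in the conductor-like model of toluene in 125, the other one in none, and the call is too close in 7; the pairs counted for the class include this pair. If a pair is a new one of this class, estimate the difference in the conductor-like model of toluene by the one in the gas phase; eight times out of ten the two lie within 0.7 kcal/mol; the ranking is kept in 125 of 132 ranked pairs; single reaction energies are shifted at least twice as much, 0.8 kcal/mol against 0.4 kcal/mol in the median; agreement between the two settings is counted; the accuracy of the continuum model is a separate matter. Held against that rule, this pair's difference changes by 0.3 kcal/mol, within the rule's 0.7 kcal/mol; the 3-chlorophenyl member stays the lower member, in the gas phase and in the conductor-like model of toluene.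

How often such an estimate holds was counted on some computed cases of the class; for further cases it may hold less often.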